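`C[C:1]1(C)[O:7][CH:8]=[C:5]1C(=O)C(F)(F)F>>C[C:1](C)=[C:5](C(=O)C(F)(F)F)[CH:8]=[O:7]`

`CC[C:5]1=[CH:8][O:7][C:1]1(C)C>>CC[C:5]([CH:8]=[O:7])=[C:1](C)C`

As drawn, from left to right, either reaction is a four-electron ring opening of a 2H-oxete.

Both the trifluoroacetyl member and the ethyl member start from the same core: a four-membered ring of three carbons and one oxygen, holding one carbon-carbon double bond. C1 carries two methyl groups and is bonded to O7 and C5. O7 is bonded to C8, a ring carbon with one hydrogen, and C8 is double-bonded to C5. In both reactions O7-C1 breaks, and no bond forms between atoms that were apart, so the ring opens. In the same step, C5-C1 rises to a double bond, C8-C5 drops to a single bond, and O7-C8 rises to a double bond. The one group that differs sits on C5, a ring atom directly bonded to C1, which is one end of the breaking bond. In the trifluoroacetyl member, C5 carries a ketone carbonyl whose carbon holds a trifluoromethyl group. In the ethyl member, C5 carries a plain two-carbon chain. Each product is an open chain: C1 keeps its two methyl groups and is double-bonded to C5, and C5 holds the aldehyde made of C8 and O7 as well as the group it started with.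

Which barrier is the lower is said only for gaps over 1.0 kcal/mol; either member's barrier starts from the reactant at its lowest located minimum; every barrier below is an electronic energy in the gas phase; the geometries come from B3LYP-D3(BJ)/def2-SVP for both levels. At B3LYP/def2-SVP one finds a barrier of 20.0 kcal/mol for the trifluoroacetyl member and of 26.7 kcal/mol for the ethyl member; the gap is 6.7 kcal/mol, and the lower barrier is the trifluoroacetyl member's. The trifluoroacetyl member's barrier stands at 18.9 kcal/mol and the ethyl member's at 26.1 kcal/mol at B3LYP-D3(BJ)/def2-SVP; the trifluoroacetyl member's is the lower by 7.2 kcal/mol. The change from B3LYP/def2-SVP to B3LYP-D3(BJ)/def2-SVP moves the trifluoroacetyl member's barrier by -1.1 kcal/mol and the ethyl member's by -0.6 kcal/mol; taken as the ethyl member's barrier less the trifluoroacetyl member's, the gap is +6.7 kcal/mol at B3LYP/def2-SVP and +7.2 kcal/mol at B3LYP-D3(BJ)/def2-SVP, a move of 0.5 kcal/mol. Across 368 counted pairs of 264 reactions in this class, a single barrier moves by a median of 0.5 kcal/mol, the gap of a pair by a median of 0.2 kcal/mol, signs left aside; eight of ten gaps stay within 0.4 kcal/mol; the order that is called at B3LYP/def2-SVP, in 294 pairs, stands at B3LYP-D3(BJ)/def2-SVP in 290, is turned round in none and is too close to call in 4; the count takes in this pair too. Turning to a further pair of the class, the gap at B3LYP-D3(BJ)/def2-SVP is estimated as the gap at B3LYP/def2-SVP, plus or minus 0.4 kcal/mol in eight cases of ten; against a gap's 0.2 kcal/mol, a barrier's own median move is 0.5 kcal/mol: twice as much or more; none of these numbers says how accurate either level is. Worked on this pair: a move of 0.5 kcal/mol, beyond the allowance of 0.4 kcal/mol; and the order stands: the lower barrier is the trifluoroacetyl member's at B3LYP/def2-SVP and at B3LYP-D3(BJ)/def2-SVP.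

How often such an estimate holds was counted on some computed cases of the class; for further cases it may hold less often.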